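Which bonds have to be made, which have to be broken, and between which labelled atoms, in `CO[c:4]1o[cH:6][cH:2][cH:3]1.N#C[C:8]#[C:7]C#N>>CO[C@:4]12O[C@H:6]([CH:2]=[CH:3]1)[C:7](C#N)=[C:8]2C#N`?

The step drawn here, read from left to right, is a Diels-Alder reaction with an alkyne as the dienophile.

What are the two molecules? The diene is `CO[c:4]1[cH:3][cH:2][cH:6]o1`, a five-membered ring of one oxygen and four carbons. C4 and C6 are the two ring carbons bonded to the ring oxygen. C4 carries a methoxy group and no hydrogen, while C6 carries a hydrogen. C3 and C2 lie between them, each with a hydrogen, C3 bonded to C4 and C2 bonded to C6. The dienophile is `N#C[C:8]#[C:7]C#N`, a chain of four carbons with a nitrogen at each end. C7 and C8 are the two carbons of its central triple bond, and each carries a cyano group.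

Which bonds are new? Two bonds form: C4-C8 and C6-C7. Each joins an end of the diene to an end of the triple bond. No bond breaks: every atom stays bonded to the neighbours it has in the drawn reactants.

Which bonds change their order? With the ring of the diene drawn in alternating bonds, C4-C3 and C2-C6 are double and C3-C2 is single. C4-C3 drops to a single bond, C2-C6 drops to a single bond, and C3-C2 rises to a double bond. C8-C7 drops from a triple to a double bond. At the saddle point, the reacting atoms form a ring of six atoms: C4, C3, C2, C6, C7 and C8.

What is new in the product? `CO[C@@:4]12[CH:3]=[CH:2][C@@H:6](O1)[C:7](C#N)=[C:8]2C#N` holds a new ring of six carbons, and the ring oxygen now bridges C4 and C6. C4 and C6 each have four single bonds, and the two cyano groups stand on the double bond C8-C7.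

Counted from the separated molecules; in this class two molecules meet at the saddle point; all at B3LYP-D3(BJ)/def2-SVP, geometries and harmonic frequencies too, as ideal gases at 298.15 K and 1 atm each. Added here are the changes in zero-point energy and thermal enthalpy and the entropy term, which is minus the temperature times the change in entropy. The barrier goes from 7.3 kcal/mol in electronic energy to 18.4 kcal/mol in free energy: by +11.1 kcal/mol. Two molecules become one unit at the saddle point, so free motion turns into vibration: the entropy term alone comes to +11.0 kcal/mol. Over 78 counted reactions of the class: a median of +12.2 kcal/mol, +11.3 kcal/mol to +12.6 kcal/mol for four in five; here it lies under that range. For a further reaction of the class: its electronic barrier plus 12.2 kcal/mol, margin 0.9 kcal/mol: enough in at least four of five counted reactions. For this reaction the sum is 19.5 kcal/mol, the computed barrier 18.4 kcal/mol: a gap of 1.1 kcal/mol, outside the margin.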